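Which bonds do you have to make, and which do you have to break, in this reaction: `CC[CH:4]=[N+:6]=[N-:1].C/[CH:7]=[CH:8]\C=O>>CC[C@H:4]1[N:6]=[N:1][C@H:7](C)[C@@H:8]1C=O`? As drawn, from left to right, this step is a 1,3-dipolar cycloaddition of a diazo compound to an alkene.

Start with the new bonds: C4-C8 forms, and N1-C7 forms. Is any bond lost outright? As drawn, none is: C4-N6 drops to a single bond, and C8-C7 drops to a single bond. What are the molecules on the left? You have the diazo compound, in which C4 carries an ethyl group and one hydrogen. C4 is joined to N6, which bears the formal positive charge, and N6 is joined to the terminal N1, which bears the formal negative charge. Its partner is an aldehyde with a chain of four carbons: C7 carries a methyl group, C8 carries the formyl group, and those two groups are drawn cis across C8-C7. And on the right? You have one molecule, a ring of five atoms running C4, N6, N1, C7, C8, with N6 and N1 joined by a double bond and neither bearing a formal charge. Each of C4, C7 and C8 has one hydrogen and is drawn as a stereocentre.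

One set of geometries, optimised at B3LYP-D3(BJ)/def2-SVP, serves both levels; all energies are electronic energies in the gas phase; each reaction energy is taken between the separate, relaxed molecules of the two sides. At B3LYP/def2-SVP this step's reaction energy is -25.0 kcal/mol; at B3LYP-D3(BJ)/def2-SVP it is -32.9 kcal/mol: the reaction energy shifts by -7.9 kcal/mol. Within the class, over 719 counted steps, shifts run from -9.7 kcal/mol to -6.3 kcal/mol in eight cases of ten, with a median of -7.8 kcal/mol; this step is among those counted and lies inside that span. Given a further step of the class, its reaction energy at B3LYP/def2-SVP less 7.8 kcal/mol stands for the one at B3LYP-D3(BJ)/def2-SVP, allowing 1.9 kcal/mol, that span's farthest reach from its median; that margin is on the change of level alone. This step by the rule: -25.0 kcal/mol less 7.8 kcal/mol comes to -32.8 kcal/mol, where B3LYP-D3(BJ)/def2-SVP gives -32.9 kcal/mol, 0.1 kcal/mol away, inside the margin. This step's reaction energy is better taken from ωB97M-V/def2-TZVP, which on the same geometries gives -40.6 kcal/mol.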